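`C[C:3](=[CH2:6])[C:1](Cl)=[CH2:7].c1coc([CH:4]=[O:8])n1`

Start with what hangs on the atoms that react. In the diene, C1 carries the chlorine and C3 carries the methyl group, and each has a methylene end of its own: C7 on C1, C6 on C3. The partner is an aldehyde, with C4 as its carbonyl carbon and O8 as its oxygen, and C4 sits on the carbon between oxygen and nitrogen of an oxazole ring. The reaction as drawn is `C[C:3](=[CH2:6])[C:1](Cl)=[CH2:7].c1coc([CH:4]=[O:8])n1>>C[C:3]1=[C:1](Cl)[CH2:7][O:8][C@@H:4](c2ncco2)[CH2:6]1`.

As drawn, from left to right, this step is a hetero-Diels-Alder reaction of a diene with a heterodienophile.

Two bonds form, C6-C4 and C7-O8. C4-O8 drops to a single bond, and so do C6-C3 and C1-C7, while C3-C1 rises to a double bond. The chlorine and the methyl group end up on the two carbons of that new double bond, and C4 carries the oxazole ring, a hydrogen, O8 and C6.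

How high is the barrier to this step? One saddle point can be quoted as several numbers, so which number is meant? How far does it move with the kind of energy, and how far with the level of theory?

Energies are given in electronic energy at ωB97M-V/def2-TZVP//B3LYP-D3(BJ)/def2-SVP in the gas phase and a barrier is counted from the separated molecules, unless something else is named. For this saddle point, where the reacting atoms form a ring of six atoms in an endo shape, the calculation arrives at a 21.3 kcal/mol barrier above the separated molecules, in electronic energy at ωB97M-V/def2-TZVP//B3LYP-D3(BJ)/def2-SVP in the gas phase.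

Now go through the kinds of energy one at a time. The next entry is a 22.6 kcal/mol barrier above the separated molecules, in electronic energy with zero-point energy at ωB97M-V/def2-TZVP//B3LYP-D3(BJ)/def2-SVP in the gas phase. Then comes a 22.0 kcal/mol barrier above the separated molecules, in enthalpy at ωB97M-V/def2-TZVP//B3LYP-D3(BJ)/def2-SVP in the gas phase. The barrier, counted from the separated molecules, moves by 0.7 kcal/mol when enthalpy takes the place of electronic energy at B3LYP-D3(BJ)/def2-SVP in the gas phase: the two values count as about the same.

The free energy of activation is the gap in free energy between the saddle point and the separated molecules, at a given temperature and standard state. For this step that quantity comes to a 35.7 kcal/mol barrier above the separated molecules, in free energy (harmonic, 1 atm) at ωB97M-V/def2-TZVP//B3LYP-D3(BJ)/def2-SVP in the gas phase. The barrier, counted from the separated molecules, rises by 14.4 kcal/mol when free energy (harmonic, 1 atm) takes the place of electronic energy at B3LYP-D3(BJ)/def2-SVP in the gas phase. The treatment of the low modes is the next choice, and here the figure is a 36.5 kcal/mol barrier above the separated molecules, in free energy (low modes after Grimme, 1 atm) at ωB97M-V/def2-TZVP//B3LYP-D3(BJ)/def2-SVP in the gas phase. The standard state comes last, with a 33.8 kcal/mol barrier above the separated molecules, in free energy (harmonic, 1 M) at ωB97M-V/def2-TZVP//B3LYP-D3(BJ)/def2-SVP in the gas phase. Beside it stands a 34.6 kcal/mol barrier above the separated molecules, in free energy (low modes after Grimme, 1 M) at ωB97M-V/def2-TZVP//B3LYP-D3(BJ)/def2-SVP in the gas phase.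

Now hold the geometries still and change only the method. Keeping the structures of the saddle point and of the minima on both sides as B3LYP-D3(BJ)/def2-SVP gave them, the barrier in electronic energy above the separated molecules in the gas phase is 16.2 kcal/mol at B3LYP-D3(BJ)/def2-SVP, 15.7 kcal/mol at B3LYP-D3(BJ)/6-31G(d), 20.3 kcal/mol at B3LYP-D3(BJ)/def2-TZVP, 19.4 kcal/mol at ωB97X-D/def2-SVP and 21.3 kcal/mol at ωB97M-V/def2-TZVP.

Each of the other levels can be set against the one that made the geometries. Going from B3LYP-D3(BJ)/def2-SVP to B3LYP-D3(BJ)/6-31G(d)//B3LYP-D3(BJ)/def2-SVP, in electronic energy in the gas phase, moves the barrier, counted from the separated molecules, by 0.5 kcal/mol: the two values count as about the same. Going from B3LYP-D3(BJ)/def2-SVP to B3LYP-D3(BJ)/def2-TZVP//B3LYP-D3(BJ)/def2-SVP, in electronic energy in the gas phase, raises the barrier, counted from the separated molecules, by 4.1 kcal/mol. Going from B3LYP-D3(BJ)/def2-SVP to ωB97X-D/def2-SVP//B3LYP-D3(BJ)/def2-SVP, in electronic energy in the gas phase, raises the barrier, counted from the separated molecules, by 3.2 kcal/mol.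

Where does the step lead? The path ends with a -23.2 kcal/mol reaction energy between the minima at the two ends of the path, in electronic energy at B3LYP-D3(BJ)/def2-SVP in the gas phase. The step closes with a -26.5 kcal/mol reaction energy between the minima at the two ends of the path, in electronic energy at ωB97M-V/def2-TZVP//B3LYP-D3(BJ)/def2-SVP in the gas phase.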